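Which bonds have to be made and broken in `Clc1ccc([C:4]([CH:10]=[C:2]=[O:6])=[O:5])cc1.C[C:7]#[C:9]C>>C[c:7]1[o:5][c:4](-c2ccc(Cl)cc2)[cH:10][c:2](=[O:6])[c:9]1C`? As drawn, from left to right, this step is a [4+2] cycloaddition of an alpha-oxoketene with an alkyne to a 4H-pyran-4-one.

The two new bonds are O5-C7 and C2-C9. Both join an atom of one molecule to an atom of the other. No bond breaks as drawn; every other change is a change of bond order.

What sits at the reacting atoms of the ketene `[O:6]=[C:2]=[CH:10][C:4](=[O:5])c1ccc(Cl)cc1`? C2 is the central carbon of the ketene unit, with double bonds to O6 and to C10. C10 bears one hydrogen and has a single bond to C4. C4 is a carbonyl carbon: it holds O5 by a double bond and carries the para-chlorophenyl ring.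

And those of the alkyne `C[C:7]#[C:9]C`? It is a symmetric chain of four carbons. C7 and C9 share the triple bond, and each of them bears one methyl group and no hydrogen.

How do the bonds already present change? C4-C10 rises to a double bond. O5-C4 drops to a single bond, and C10-C2 drops to a single bond as well. C7-C9 goes from a triple bond to a double bond. O6-C2 is drawn double on both sides of the arrow.

What is new in the product? `C[c:7]1[o:5][c:4](-c2ccc(Cl)cc2)[cH:10][c:2](=[O:6])[c:9]1C` holds a ring of six atoms, running O5, C4, C10, C2, C9, C7. O5 is now a ring oxygen between C4 and C7, and C2 is a ring carbon that holds O6 as its carbonyl oxygen.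

Electronic energies in the gas phase, barriers from the separated molecules; both levels on geometries from B3LYP-D3(BJ)/def2-SVP. This step's barrier reads 13.1 kcal/mol at B3LYP-D3(BJ)/def2-SVP and 16.6 kcal/mol at B3LYP-D3(BJ)/def2-TZVP, a move by +3.5 kcal/mol. Among the 127 steps of its class computed alike the median move is +3.4 kcal/mol; between +2.9 kcal/mol and +4.1 kcal/mol lie eight of ten: this step lies inside that span. The barrier at B3LYP-D3(BJ)/def2-SVP with the class's median added came within 0.7 kcal/mol of the barrier at B3LYP-D3(BJ)/def2-TZVP in eight of ten or more of these steps: allow for as much on a next step of the class. This step's own sum, 16.5 kcal/mol, misses its barrier at B3LYP-D3(BJ)/def2-TZVP by 0.1 kcal/mol: within the allowance; taken as it is, the barrier at B3LYP-D3(BJ)/def2-SVP misses that at B3LYP-D3(BJ)/def2-TZVP by 3.5 kcal/mol; this step is one of the 127 steps counted.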